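`[CH:4]#[N+:5][S-:3].CC[CH:7]=[C:8](C)C>>CC[C@H:7]1[CH:4]=[N:5][S:3][C:8]1(C)C`

`N#CC[C:4]#[N+:5][S-:3].CC[CH:7]=[C:8](C)C>>CC[C@@H:7]1[C:4](CC#N)=[N:5][S:3][C:8]1(C)C`

Read from left to right, both reactions drawn here are of one class: each is a 1,3-dipolar cycloaddition of a nitrile sulfide to an alkene.

The hydrogen member and the cyanomethyl member differ at one position: C4 bears a hydrogen atom in the hydrogen member and a cyanomethyl group in the cyanomethyl member. That group is attached to C4 through its methylene carbon, and the cyano group is bonded to that methylene carbon. C4 is a reacting atom, so the change sits directly on an atom that gains a bond. In each nitrile sulfide the chain runs from C4 through N5 to S3, with a triple bond between C4 and N5, a formal positive charge on N5 and a formal negative charge on S3. The alkene partner is identical in both members: C7 carries an ethyl group and a hydrogen atom, C8 carries two methyl groups, and C7-C8 is the double bond. In both members C4-C7 forms and S3-C8 forms, C7-C8 drops to a single bond, and C4-N5 is drawn as a double bond in the product. No bond breaks as drawn. Each product is a five-membered ring of three carbons, one nitrogen and one sulfur. The ring runs C4, N5, S3, C8, C7, with the ethyl group on C7 and the two methyl groups on C8.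

The kind of energy and the level stay the same throughout: electronic energy, at B3LYP-D3(BJ)/def2-SVP; for either member a barrier is the height above the separated molecules; no structure is optimised anew in the solvent model: the geometries are the gas-phase ones; a gap is called only where it is larger than 1.0 kcal/mol.

In the gas phase one finds a barrier of 6.7 kcal/mol for the hydrogen member and of 3.6 kcal/mol for the cyanomethyl member; the cyanomethyl member's is the lower by 3.1 kcal/mol.

The hydrogen member's barrier stands at 7.8 kcal/mol and the cyanomethyl member's at 4.9 kcal/mol in a conductor-like polarizable continuum model of toluene, a gap of 2.9 kcal/mol with the cyanomethyl member as the lower.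

The hydrogen member's barrier moves by +1.1 kcal/mol from the gas phase to the conductor-like model of toluene, the cyanomethyl member's by +1.3 kcal/mol; the gap between the two, counted as the cyanomethyl member's barrier less the hydrogen member's, changes from -3.1 kcal/mol to -2.9 kcal/mol, by 0.2 kcal/mol.

Across 522 counted pairs of 364 reactions in this class, the median size of a barrier's move is 1.5 kcal/mol, that of a gap's move 0.3 kcal/mol; 0.6 kcal/mol or less is the move of eight gaps in ten; 284 of the pairs have a gap that is called in the gas phase: in the conductor-like model of toluene the order is kept in 258 of these, turned round in none and too close to call in 26; this pair is among those counted.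

As for a further pair of this class, the gap in the conductor-like model of toluene is estimated as the gap in the gas phase, plus or minus 0.6 kcal/mol in eight cases of ten; a single barrier is another matter: its median move, 1.5 kcal/mol, is at least twice the gap's, 0.3 kcal/mol; how true the continuum model is lies outside these numbers.

The gap of this pair moves by 0.2 kcal/mol, which lies within the 0.6 kcal/mol that covers eight cases of ten; the order of the two holds, with the cyanomethyl member the lower in the gas phase as in the conductor-like model of toluene.

How often such an estimate holds was counted on some computed cases of the class; for further cases it may hold less often.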